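`CS[C:9](=[S:4])[O:2][CH2:8][CH2:7]c1ccncc1`

The bonds to watch are H7-S4, H7-C7 and C8-O2, with their heavy atoms labelled on the reaction as drawn: `CS[C:9](=[S:4])[O:2][CH2:8][CH2:7]c1ccncc1>>CS[C:9]([SH:4])=[O:2].c1cc([CH:7]=[CH2:8])ccn1`. The step drawn here, read from left to right, is a Chugaev elimination. The starting material, `CS[C:9](=[S:4])[O:2][CH2:8][CH2:7]c1ccncc1`, is a xanthate ester. C9 carries a methylthio group, S4 as a doubly bonded sulfur, and O2 as a singly bonded oxygen. O2 links C9 to a two-carbon chain. C8 is the methylene carbon on O2, and C7 is the methylene carbon next to it, bearing H7 and a pyridine ring attached at the ring carbon opposite the ring nitrogen. The product side has two molecules. `CS[C:9](=[O:2])[SH:4]` is a small acid-like molecule in which C9 still carries the methylthio group and S4 is now a thiol sulfur. `[CH2:8]=[CH:7]c1ccncc1` is a vinylpyridine whose vinyl group is made of C7 and C8. H7 passes from C7 to S4: H7-S4 forms and H7-C7 breaks. C8-O2 breaks as well. C7-C8 rises to a double bond, O2-C9 rises to a double bond, and C9-S4 drops to a single bond. At the transition state, H7, S4, C9, O2, C8 and C7 form a ring of six atoms. By reaction energy is meant the difference between the separate, relaxed molecules of the two sides; all energies are electronic energies in the gas phase; one set of geometries, optimised at B3LYP-D3(BJ)/def2-SVP, serves both levels. The reaction energy of this step is 6.2 kcal/mol at B3LYP/def2-SVP, 12.2 kcal/mol at B3LYP-D3(BJ)/def2-SVP: a shift of +6.0 kcal/mol. For this class (148 counted steps), the shift has its median at +7.6 kcal/mol; +5.4 kcal/mol to +10.0 kcal/mol holds eight of ten; this step is among those counted and lies inside that span. Given a further step of the class, the reaction energy at B3LYP-D3(BJ)/def2-SVP is estimated as the one at B3LYP/def2-SVP plus 7.6 kcal/mol, allowing 2.4 kcal/mol (how far that span reaches from its median); that margin is on the change of level alone. Applied to this step, the rule turns 6.2 kcal/mol into 13.8 kcal/mol (plus 7.6 kcal/mol), against 12.2 kcal/mol at B3LYP-D3(BJ)/def2-SVP, a gap of 1.6 kcal/mol, inside the margin.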